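`C[c:1]1[n:4][n:7][cH:2][n:3][n:6]1.C1CC1[CH:8]=[CH2:5]>>C[C@@:1]12[N:4]=[N:7][C@@H:2]([N:3]=[N:6]1)[CH2:5][C@H:8]2C1CC1`

`C[c:1]1[n:4][n:7][cH:2][n:3][n:6]1.CC(=O)N[CH:8]=[CH2:5]>>CC(=O)N[C@@H:8]1[C@:1]2(C)[N:4]=[N:7][C@@H:2]([N:3]=[N:6]2)[CH2:5]1`

Each of the two reactions drawn here, read from left to right, is a Diels-Alder reaction of an azine with an alkene or allene.

The single change between the two structures is the group on C8 of the alkene: the cyclopropyl member carries a cyclopropyl group there, joined through a ring carbon, and the acetamido member carries an acetamido group, joined through its nitrogen. Both members share the azine, a six-membered ring of four nitrogen and two carbon atoms. Around that ring run C1, N4, N7, C2, N3 and N6; C1 bears a methyl group and C2 a hydrogen. The alkene carbons are C8 and C5, with C5 a methylene end. In both members two bonds form, C1-C8 and C2-C5, and no bond breaks as drawn. C8-C5 drops to a single bond. C1-N4, C1-N6, N3-C2 and N7-C2 each drop to a single bond, while N4-N7 and N6-N3 each rise to a double bond. The varied group thus sits directly on an atom that gains a bond, C8, which becomes joined to the methyl-bearing C1. Each product is a bicycle with C1 and C2 as bridgeheads, linked by three bridges: N4-N7, N6-N3 and C8-C5.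

Gaps of 1.0 kcal/mol or less are left uncalled; both members' barriers are counted from the separated molecules; each structure is the one optimised in the gas phase, and the solvent model is laid on it by a single point; all barriers here are electronic energies from one level, B3LYP-D3(BJ)/def2-SVP. In the gas phase, the cyclopropyl member has a barrier of 10.0 kcal/mol and the acetamido member one of 8.9 kcal/mol; between the two lies a gap of 1.1 kcal/mol, the acetamido member being the lower. The cyclopropyl member comes to a barrier of 9.6 kcal/mol in a conductor-like polarizable continuum model of toluene, the acetamido member to one of 8.6 kcal/mol; with 1.0 kcal/mol between the two, the barriers are too close to call. The change from the gas phase to the conductor-like model of toluene moves the cyclopropyl member's barrier by -0.4 kcal/mol and the acetamido member's by -0.3 kcal/mol: the gap (the acetamido member's barrier less the cyclopropyl member's) goes from -1.1 kcal/mol to -1.0 kcal/mol and so moves by 0.1 kcal/mol. With 406 pairs of 314 reactions of this class counted, a single barrier moves by a median of 0.5 kcal/mol, the gap of a pair by a median of 0.3 kcal/mol, signs left aside; eight of ten gaps keep within 0.7 kcal/mol; counted over the 254 pairs whose gap is called in the gas phase: the same order in the conductor-like model of toluene in 222, the other order in none, too close to call in 32; the count holds this pair too. Should a further pair of this class come up, take the gap in the gas phase as the estimate of the gap in the conductor-like model of toluene, usually to within 0.7 kcal/mol; the barriers themselves move somewhat further: 0.5 kcal/mol in the median against 0.3 kcal/mol, less than twice as far; the 0.7 kcal/mol comes from the spread of the gaps' moves and holds nothing of the error of the continuum model. Worked on this pair: a move of 0.1 kcal/mol, within the 0.7 kcal/mol that eight of ten keep; and the order that is called in the gas phase cannot be called in the conductor-like model of toluene.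

How often such an estimate holds was counted on some computed cases of the class; for further cases it may hold less often.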